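Two bonds have to break in `c1cc([C:10]2=[CH:5][C:9](=[O:1])[C:3](=[O:2])[O:7]2)ccn1>>c1cc([C:10]([CH:5]=[C:9]=[O:1])=[O:7])ccn1.[C-:3]#[O+:2]`: O7-C3 and C3-C9. Both end at C3, which leaves the five-membered ring with O2 as carbon monoxide. The step drawn here, read from left to right, is a loss of carbon monoxide from a furan-2,3-dione to an alpha-oxoketene. What stays behind is an open chain on the pyridine ring. C10 keeps O7, and O7-C10 rises to a double bond. C3-O2 rises to a triple bond, C5-C10 drops to a single bond, and C9-C5 rises to a double bond, which gives the ketene end with O1 on C9. How high is the saddle point between these structures, how far does its number differ from one level to the next, and what does the reaction energy come to at each level? The saddle point and the minima on both sides were optimised at B3LYP-D3(BJ)/def2-SVP, and each other level is a single point on those geometries. The level is B3LYP-D3(BJ)/def2-SVP in the gas phase and the energies are given in electronic energy, unless something else is named; a barrier is counted from the reactant at its lowest located minimum. The calculation gives a barrier of 27.6 kcal/mol in electronic energy above the reactant at its lowest located minimum at B3LYP-D3(BJ)/def2-SVP in the gas phase. Beside it stands a reaction energy in electronic energy between the separate, relaxed molecules of the two sides at B3LYP-D3(BJ)/def2-SVP in the gas phase that comes to 21.4 kcal/mol.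

Single points with B3LYP/6-31G(d) come next. They yield a barrier of 26.8 kcal/mol in electronic energy above the reactant at its lowest located minimum at B3LYP/6-31G(d)//B3LYP-D3(BJ)/def2-SVP in the gas phase. For the two sides of the step they return a reaction energy in electronic energy between the separate, relaxed molecules of the two sides at B3LYP/6-31G(d)//B3LYP-D3(BJ)/def2-SVP in the gas phase that comes to 18.6 kcal/mol. As for the shift, going from B3LYP-D3(BJ)/def2-SVP to B3LYP/6-31G(d)//B3LYP-D3(BJ)/def2-SVP, in electronic energy in the gas phase, moves the barrier, counted from the reactant at its lowest located minimum, by 0.8 kcal/mol, which counts as about the same.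

The three remaining levels share one basis set, and the functionals change from one to the next. With M06-2X/def2-TZVP the saddle point stands at a barrier of 28.6 kcal/mol in electronic energy above the reactant at its lowest located minimum at M06-2X/def2-TZVP//B3LYP-D3(BJ)/def2-SVP in the gas phase. The two sides then show a reaction energy in electronic energy between the separate, relaxed molecules of the two sides at M06-2X/def2-TZVP//B3LYP-D3(BJ)/def2-SVP in the gas phase that comes to 14.1 kcal/mol. In terms of the shift, going from B3LYP-D3(BJ)/def2-SVP to M06-2X/def2-TZVP//B3LYP-D3(BJ)/def2-SVP, in electronic energy in the gas phase, moves the barrier, counted from the reactant at its lowest located minimum, by 0.9 kcal/mol, which counts as about the same. The single points with ωB97X-D/def2-TZVP come to a barrier of 29.2 kcal/mol in electronic energy above the reactant at its lowest located minimum at ωB97X-D/def2-TZVP//B3LYP-D3(BJ)/def2-SVP in the gas phase. Their counterpart for the two sides is a reaction energy in electronic energy between the separate, relaxed molecules of the two sides at ωB97X-D/def2-TZVP//B3LYP-D3(BJ)/def2-SVP in the gas phase that comes to 15.6 kcal/mol. Here going from B3LYP-D3(BJ)/def2-SVP to ωB97X-D/def2-TZVP//B3LYP-D3(BJ)/def2-SVP, in electronic energy in the gas phase, raises the barrier, counted from the reactant at its lowest located minimum, by 1.6 kcal/mol. The series closes with ωB97M-V/def2-TZVP, which yields a barrier of 27.4 kcal/mol in electronic energy above the reactant at its lowest located minimum at ωB97M-V/def2-TZVP//B3LYP-D3(BJ)/def2-SVP in the gas phase. For the two sides the same single points return a reaction energy in electronic energy between the separate, relaxed molecules of the two sides at ωB97M-V/def2-TZVP//B3LYP-D3(BJ)/def2-SVP in the gas phase that comes to 13.4 kcal/mol. Finally, going from B3LYP-D3(BJ)/def2-SVP to ωB97M-V/def2-TZVP//B3LYP-D3(BJ)/def2-SVP, in electronic energy in the gas phase, moves the barrier, counted from the reactant at its lowest located minimum, by 0.2 kcal/mol, which counts as about the same.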